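`C[S:2]C.C[CH2:4][F:7]`

Notes to self on this step. S2 sits between two methyl groups and carries no charge as drawn. C4 is a methylene carbon with a methyl group on one side and F7 on the other.

The reaction as drawn: `C[S:2]C.C[CH2:4][F:7]>>C[S+:2](C)[CH2:4]C.[F-:7]`. As drawn, from left to right, this step is a bimolecular alkylation of a sulfide by an alkyl halide to a sulfonium salt. Reading the two sides against each other: S2-C4 forms and C4-F7 breaks. S2 ends up with three carbons on it and a formal positive charge, and F7 stands alone as an anion. Two neutral molecules go in and two ions come out.

Now what one would expect from these structures alone. The forecaster reasoned that fluoride would be a poor leaving group. It thought the carbon-fluorine bond would be short and strong, and it judged that the neutral sulfur would be only a reasonably good attacker. From that pair one would expect a demanding barrier. The forecaster reasoned that such a poor leaving group would put the transition state late, with the new bond fairly well developed and the old bond substantially stretched. The forecaster thought that fluoride could not leave on its own and would need the push of the incoming sulfur, so S2-C4 should change before C4-F7. It concluded that the change should still pass through one transition state with no hidden intermediate, so the path should have one stage.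

On to the calculation. For the energies below, unless something else is named, an energy here is an electronic energy at B3LYP-D3(BJ)/ma-def2-SVP (with p functions on hydrogen) in a conductor-like polarizable continuum model of acetonitrile, and a barrier is counted from the complex of the two partners; the geometries were optimised in that medium too. For the two bonds, the bond orders are of Wiberg's kind, in the IAO basis.

Now the atoms S2, C4 and F7 on the path: 2% into the stretch of the path in which the bonds change, the electronic energy at B3LYP-D3(BJ)/ma-def2-SVP (with p functions on hydrogen) in a conductor-like polarizable continuum model of acetonitrile stands at 10.3 kcal/mol above the complex of the two partners; S2-C4 is 2.81 Å long (bond order 0.05), C4-F7 is 1.48 Å long (0.78).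

Where does the transition state lie? The transition state lies at 54% of the stretch of the path in which the bonds change. The blind forecast that the transition state would be late does not hold: judged by how far the bond changes have come at the transition state, 58% on average (under 40% early, over 60% late), the transition state is central; the per cent of the stretch says where it lies on the way, which is another measure.

Bond by bond, S2-C4 reaches half of its change at 55% of the stretch of the path in which the bonds change, and C4-F7 reaches half of its change at 42% of that stretch. On their sequence, the blind forecast that S2-C4 would change before C4-F7 along the path has the numbers leaning against it: they put C4-F7 ahead, though not by enough on every measure for a firm call.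

How high is the barrier? The calculation puts it at a 36.5 kcal/mol barrier in electronic energy above the complex of the two partners at ωB97M-V/def2-TZVP//B3LYP-D3(BJ)/ma-def2-SVP (with p functions on hydrogen) in a conductor-like polarizable continuum model of acetonitrile. Next to it stands a 29.4 kcal/mol barrier in electronic energy above the complex of the two partners at B3LYP-D3(BJ)/ma-def2-SVP (with p functions on hydrogen) in a conductor-like polarizable continuum model of acetonitrile. The blind forecast of 32.0 kcal/mol for the barrier in electronic energy above the complex of the two partners at B3LYP-D3(BJ)/ma-def2-SVP (with p functions on hydrogen) in a conductor-like polarizable continuum model of acetonitrile came out 2.6 kcal/mol too high.

Back to S2-C4 and C4-F7: 76% into the stretch of the path in which the bonds change, the electronic energy at B3LYP-D3(BJ)/ma-def2-SVP (with p functions on hydrogen) in a conductor-like polarizable continuum model of acetonitrile stands at 25.5 kcal/mol above the complex of the two partners; S2-C4 is 2.16 Å long (bond order 0.72), C4-F7 is 2.25 Å long (0.13). At 76% of that stretch the path is not yet at its end: the energy there lies 17.7 kcal/mol above the minimum at the product end of the path. The step has a reaction energy in electronic energy between the minima at the two ends of the path at B3LYP-D3(BJ)/ma-def2-SVP (with p functions on hydrogen) in a conductor-like polarizable continuum model of acetonitrile that comes to 7.8 kcal/mol. The blind forecast that the path would run in one stage holds: the path has a single stage.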